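`Brc1ccc(-[c:10]2[n:7][n:5][cH:8][n:6][n:9]2)cc1.CO[C:3]#[CH:4]>>CO[C:3]1=[CH:4][C@H:8]2[N:5]=[N:7][C@:10]1(c1ccc(Br)cc1)[N:9]=[N:6]2`

`Br[c:10]1[n:7][n:5][cH:8][n:6][n:9]1.CO[C:3]#[CH:4]>>CO[C:3]1=[CH:4][C@@H:8]2[N:5]=[N:7][C@@:10]1(Br)[N:9]=[N:6]2`

One class holds both reactions shown: taken from left to right as drawn, either one is a Diels-Alder reaction of an azine with an alkyne.

One thing is swapped between the two structures: a 4-bromophenyl group in the 4-bromophenyl member, a bromine atom in the bromo member. Each left-hand side holds two molecules. One is a six-membered ring of four nitrogens and two carbons, running C10, N7, N5, C8, N6, N9, with a hydrogen on C8. The other is an alkyne with C3 and C4 as its triple bond, a methoxy group on C3 and a hydrogen on C4. Each right-hand side is a single bicyclic molecule: C8 and C10 are the bridgeheads, and three two-atom bridges join them, N7-N5, N9-N6 and C3-C4.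

In both members, C10-C3 and C8-C4 form as new bonds, and no link between two atoms is lost. C3-C4 drops to a double bond. N7-N5 and N9-N6 rise to double bonds. C10-N7, C10-N9, N5-C8 and N6-C8 drop to single bonds.

The swapped group stands directly on C10, an atom whose bonds change: a ring carbon on the left, a bridgehead on the right, where C10 is also bonded to C3, the carbon with the methoxy group. In the bromo member the bromine atom itself is bonded to C10. In the 4-bromophenyl member a carbon of the benzene ring is bonded to C10, and the bromine stands para to that carbon.

Lower means further towards the negative; at 1.0 kcal/mol or less apart, two reaction energies are too close to call; in the solvent model no structure is relaxed again: reactants and products stand as optimised in the gas phase; the four reaction energies are electronic energies, computed at B3LYP-D3(BJ)/def2-SVP; a reaction energy is, for both members, the difference between the separate, relaxed molecules of the two sides, left-hand side subtracted from right-hand side.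

The 4-bromophenyl member has a reaction energy of -43.3 kcal/mol in the gas phase, the bromo member one of -46.9 kcal/mol: a difference of 3.6 kcal/mol, and the bromo member lies lower.

The 4-bromophenyl member's reaction energy in a conductor-like polarizable continuum model of toluene amounts to -41.9 kcal/mol, the bromo member's to -45.3 kcal/mol; the bromo member's reaction energy is the lower of the two, by 3.4 kcal/mol.

On paper, the bromo member's reaction forwards and the 4-bromophenyl member's backwards add up to an exchange, whose energy is the bromo member's reaction energy less the 4-bromophenyl member's.

Putting the conductor-like model of toluene in place of the gas phase shifts the 4-bromophenyl member's reaction energy by +1.4 kcal/mol and the bromo member's by +1.6 kcal/mol: the difference goes from -3.6 kcal/mol to -3.4 kcal/mol, a change of 0.2 kcal/mol.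

The count for this class covers 100 pairs built from 84 reactions: the median shift of a reaction energy is 1.9 kcal/mol in size, the median change of a difference 0.2 kcal/mol; eight in ten differences change by 0.4 kcal/mol or less; 82 pairs can be ranked in the gas phase, and in the conductor-like model of toluene the ranking is unchanged in 78, reversed in none and lost, as too close, in 4; the pairs counted for the class include this pair.

For one more pair from the class, take the difference as it stands in the gas phase and use that value in the conductor-like model of toluene: eight pairs out of ten stay within 0.4 kcal/mol; the lower member stays the lower in 78 of 82 pairs that can be ranked; a difference changes by 0.2 kcal/mol in the median, a reaction energy on its own shifts by 1.9 kcal/mol: at least twice as much; the accuracy of the continuum model is not what these counts test.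

This pair's own difference changes by 0.2 kcal/mol between the two settings, within the rule's 0.4 kcal/mol; and the bromo member keeps the lower reaction energy from the gas phase to the conductor-like model of toluene.

How often such an estimate holds was counted on some computed cases of the class; for further cases it may hold less often.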